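I read a result like this the way I read a reaction scheme, starting from what sits on each reacting atom. On one side stands `C=CC[N+:2](=[CH2:7])[O-:9]`: N2 carries the allyl group and the positive charge, O9 hangs on N2 with the negative charge, and C7 is a bare methylene end double-bonded to N2. The other partner is `CC(=O)N[C:5](C)=[CH2:3]`: C5 carries a methyl group and the nitrogen of an acetylamino group, and C3 is a bare methylene end double-bonded to C5. The drawn product is `C=CC[N:2]1[CH2:7][C@@:5](C)(NC(C)=O)[CH2:3][O:9]1`.

As drawn, from left to right, this step is a 1,3-dipolar cycloaddition of a nitrone to an alkene.

Two bonds form, C7-C5 and O9-C3. C7-N2 drops to a single bond, and C5-C3 drops to a single bond. The drawn product has a ring of five atoms: N2, C7, C5, C3 and O9. In that ring, C5 holds both the methyl group and the acetylamino nitrogen, with C7 and C3 as its ring neighbours, and O9 sits between C3 and N2. The allyl double bond and the amide carbonyl group are drawn alike on both sides.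

The drawings leave two matters open: how high the climb is and where the transition state lies. For the numbers that come, what follows is electronic energy at B3LYP-D3(BJ)/def2-SVP in the gas phase, with each barrier counted from the complex of the two partners, wherever nothing else is named. In the same way, bond orders are Wiberg bond orders in the IAO basis and charges are IAO charges.

Now look at the gaps C7-C5 and O9-C3. At 4% of the stretch of the path in which the bonds change, the electronic energy at B3LYP-D3(BJ)/def2-SVP in the gas phase is 11.0 kcal/mol above the complex of the two partners, with C7-C5 at 2.72 Å (bond order 0.05), O9-C3 at 2.53 Å (0.06).

How high is the climb? It comes out as a 22.1 kcal/mol barrier in electronic energy above the complex of the two partners at B3LYP-D3(BJ)/def2-SVP in the gas phase. Beside it stands a 24.0 kcal/mol barrier in electronic energy above the complex of the two partners at ωB97M-V/def2-TZVP//B3LYP-D3(BJ)/def2-SVP in the gas phase.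

How far have the bond changes come at the transition state? Judged by how far the bond changes have come at the transition state, 41% on average (under 40% early, over 60% late), the transition state is central; the per cent of the stretch says where it lies on the way, which is another measure.

And where does the transition state lie? The transition state lies at 52% of the stretch of the path in which the bonds change. C7, C5, O9 and C3 are the atoms to watch there: at 52% of the stretch of the path in which the bonds change, the electronic energy at B3LYP-D3(BJ)/def2-SVP in the gas phase is 22.1 kcal/mol above the complex of the two partners, with C7-C5 at 2.14 Å (bond order 0.40), O9-C3 at 2.07 Å (0.39).

The path goes on beyond the point at 52% of that stretch: the energy there is still 36.1 kcal/mol above the minimum at the product end of the path. For the whole step, the calculation gives a -14.0 kcal/mol reaction energy in electronic energy between the minima at the two ends of the path at B3LYP-D3(BJ)/def2-SVP in the gas phase.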